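Student: How high is the barrier for opening this small ring, and what does the transition state look like?

Tutor: Let me start with what a forecaster thought on seeing only the two structures, the reactant `C=[C:5]1[C:4](C)=[N:3][NH:7]1` and the product `[H]/[N:7]=[N:3]\[C:4](C)=[C:5]=C`. The forecaster pictured a ring opening of the cyclobutene type, with the electrons moving around the ring as one pericyclic event. It reasoned that the release of energy on opening should pull the transition state toward the reactant side. It also argued that the breaking bond would have to stretch a good deal before the new pi bonds could take over, so the transition state was expected to be central. From that same argument the forecaster inferred a stretched length for the breaking bond at the saddle point. For the barrier, the forecaster reasoned from the usual range of cyclobutene openings, and it thought that the nitrogen atoms and the tension of the small ring should bring the value down somewhat. The methyl group and the terminal methylene group were thought to change nothing about this.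

Now read the structures yourself before we turn to any number. The reactant is a ring of four atoms: C5, C4, N3 and N7. C5 carries a methylene group outside the ring, C4 carries the methyl group, and N7 carries a hydrogen. In the product the ring is gone. N7-C5 breaks. C4-C5 rises to a double bond, which makes C5 the middle carbon of an allene. C4-N3 drops to a single bond, and N7-N3 rises to a double bond. All the reacting atoms belong to that one ring, and at the transition state they form a ring of four atoms.

The geometry comes next, and the bond to ask about is the one that opens. The optimised structures show an N7-C5 distance of 1.44 Å at the reactant end of the path and an N7-C5 distance of 2.08 Å at the transition state. On this length, the forecast of 2.05 Å for N7-C5 came out 0.03 Å too short, which counts as a hit.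

How far have the bonds come at that point? A word on terms is needed here: by bond order is meant the Wiberg bond order in the IAO basis, by charge the IAO charge. The breaking bond keeps a bond order of 0.58 for N7-C5 at the transition state, and N7-C5 stands at 49% of its change in bond order. Around the rest of the ring the saddle point has a bond order of 1.30 for C4-C5, a bond order of 1.54 for C4-N3 and a bond order of 1.37 for N7-N3. As for the course of these changes, along the path the bonds change in one stage. The charges on the two atoms that part can be set side by side as well. C5 carries 0.09 e on C5 at the reactant end of the path and -0.02 e on C5 at the transition state. N7 carries -0.29 e on N7 at the reactant end of the path and -0.28 e on N7 at the transition state. Turning to where the saddle point lies along the path: the blind forecast that the transition state would be central holds: the transition state is central.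

That leaves your question about the height. The convention comes before the values: energies are given in electronic energy at B3LYP-D3(BJ)/def2-SVP in the gas phase, unless something else is named, and a barrier is counted from the minimum at the reactant end of the path. Between the ring and the open chain the calculation finds a 12.6 kcal/mol reaction energy in electronic energy between the minima at the two ends of the path at B3LYP-D3(BJ)/def2-SVP in the gas phase. At this level the opening is uphill, so the forecaster's guess that it would release energy does not hold. Two further methods were applied to the same geometries. One of them yields a barrier of 51.2 kcal/mol in electronic energy above the minimum at the reactant end of the path at M06-2X/def2-TZVP//B3LYP-D3(BJ)/def2-SVP in the gas phase. The other yields a barrier of 50.5 kcal/mol in electronic energy above the minimum at the reactant end of the path at ωB97M-V/def2-TZVP//B3LYP-D3(BJ)/def2-SVP in the gas phase. At the method that supplied the geometries, the climb from the ring to the saddle point comes out as a barrier of 47.4 kcal/mol in electronic energy above the minimum at the reactant end of the path at B3LYP-D3(BJ)/def2-SVP in the gas phase. The blind forecast of 28.0 kcal/mol for the barrier in electronic energy above the minimum at the reactant end of the path at B3LYP-D3(BJ)/def2-SVP in the gas phase came out 19.4 kcal/mol too low.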